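`COC[C:9]#[N+:7][S-:8].COC(=O)[C:3]#[C:6]C(F)(F)F`

Two new bonds have to be made: C9-C6 forms between the carbon of the nitrile sulfide and one alkyne carbon, and S8-C3 forms between the sulfur of the nitrile sulfide and the other alkyne carbon. Three bonds already in place end up as ring bonds: C9-N7, drawn as a triple bond in the nitrile sulfide, N7-S8, drawn there as a single bond, and C6-C3, drawn as a triple bond in the alkyne. Nothing leaves; every atom of the two starting molecules is found again in the product. The whole change as drawn is `COC[C:9]#[N+:7][S-:8].COC(=O)[C:3]#[C:6]C(F)(F)F>>COC[c:9]1[n:7][s:8][c:3](C(=O)OC)[c:6]1C(F)(F)F`.

The nitrile sulfide is `COC[C:9]#[N+:7][S-:8]`: a chain of three atoms, C9, N7 and S8, with a formal plus charge on N7 and a formal minus charge on S8. C9 carries a methoxymethyl group. The methylene carbon of that group is bonded to C9, and its oxygen bears a methyl group.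

The alkyne is `COC(=O)[C:3]#[C:6]C(F)(F)F`, an internal alkyne with a different group at each end. C3 carries a methyl ester, joined through the carbonyl carbon. C6 carries a trifluoromethyl group, joined through its carbon. Neither alkyne carbon bears a hydrogen.

The product, `COC[c:9]1[n:7][s:8][c:3](C(=O)OC)[c:6]1C(F)(F)F`, is an isothiazole: a five-membered ring of three carbons, one nitrogen and one sulfur, with the nitrogen and the sulfur bonded to each other. Around the ring the atoms run C9, N7, S8, C3, C6 and back to C9. The methoxymethyl group stays on C9, next to N7. The methyl ester stays on C3, next to S8. The trifluoromethyl group stays on C6, which is bonded to both C3 and C9. All three ring carbons carry a group, so the ring has no hydrogen on it.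

A card of this reaction's class is counted over 39 reactions that we have computed ourselves, each with a path that joins its two ends; each is, as drawn, a 1,3-dipolar cycloaddition of a nitrile sulfide to an alkyne; all of them pair a nitrile sulfide with an internal alkyne, and vary in the group on the nitrile sulfide's carbon and in the group on the beta carbon of the alkynoate. The level is ωB97M-V/def2-TZVP//B3LYP-D3(BJ)/def2-SVP in the gas phase, the energies are electronic, and a barrier counts from the separated molecules. Eight of ten barriers of the card lie between 2.6 kcal/mol and 9.3 kcal/mol; the median is 5.6 kcal/mol. Tried on its own members, each left out in turn, the median of the others misses the calculated barrier by 2.5 kcal/mol on the mean; 44% of these estimates lie within two kcal/mol. For this reaction the estimate, the median of the other members, is 5.9 kcal/mol. The calculation gives a barrier of 3.5 kcal/mol. That lies inside the span of the card's middle eight tenths. The estimate is 2.4 kcal/mol too high; this miss is about as large as the card's mean error, 2.5 kcal/mol. At the saddle point, for C9-C6 eight of ten of the card's reactions have 2.30 Å to 2.51 Å, the card estimates 2.42 Å, and the calculation gives 2.35 Å; for S8-C3 eight of ten of the card's reactions have 2.61 Å to 2.88 Å, the card estimates 2.70 Å, and the calculation gives 2.76 Å. As judged by how far its bonds have changed, the saddle point is early.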